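Student: How high is the barrier in this step, and what does its transition state look like?

Tutor: Let us begin with what the forecaster could see, and what it could not. It had the structures, the bonds that change, the level and the medium, and it had none of the numbers of the calculation. You can stand in the same place, so here is the reaction as drawn: `C[Si:2](C)(C)[O:5]/[CH:1]=[CH:8]\[CH:3]=[N:9]\C(F)F>>C[Si:2](C)(C)[N:9](C(F)F)/[CH:3]=[CH:8]\[CH:1]=[O:5]`.

Read it from the left. Si2 carries three methyl groups and is bonded to O5. O5 sits on C1, C1 is double-bonded to C8, C8 is joined to C3, C3 is double-bonded to N9, and N9 bears the difluoromethyl group. On the right of the arrow, Si2 stands on N9 and O5 stands on C1 as a carbonyl oxygen. So N9-Si2 forms and O5-Si2 breaks. C3-C8 rises to a double bond, and so does C1-O5. N9-C3 drops to a single bond, and C8-C1 does the same.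

The step drawn here, read from left to right, is a 1,5-shift of a silyl group from oxygen to nitrogen.

Now follow the forecaster's reasoning, one step at a time. The forecaster reasoned that silicon bonds to oxygen more strongly than to nitrogen. It argued that breaking O5-Si2 would be costly and that forming N9-Si2 would repay the cost only in part. The forecaster also thought that the difluoromethyl group would make N9 a poorer donor toward silicon. The forecaster concluded that both points would push the barrier up. It reasoned that the step would run uphill. An uphill step, it argued, should have a transition state that resembles the product, and it expected that transition state to be late. The forecaster pictured silicon with five neighbours, with oxygen and nitrogen in the two apical positions. It expected N9-Si2 to be shorter than the stretching O5-Si2 at that point.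

With the forecast laid out, we can turn to the calculation and take the items one by one. To fix the terms, energies are given in enthalpy at ωB97M-V/def2-TZVP//B3LYP-D3(BJ)/def2-SVP in the gas phase, unless something else is named, and a barrier is counted from the minimum at the reactant end of the path. In the calculation the step needs an 11.9 kcal/mol barrier in enthalpy above the minimum at the reactant end of the path at ωB97M-V/def2-TZVP//B3LYP-D3(BJ)/def2-SVP in the gas phase. The blind forecast of 30.0 kcal/mol for the barrier in enthalpy above the minimum at the reactant end of the path at ωB97M-V/def2-TZVP//B3LYP-D3(BJ)/def2-SVP in the gas phase was 18.1 kcal/mol too high. The same path carries a reaction energy in enthalpy between the minima at the two ends of the path at ωB97M-V/def2-TZVP//B3LYP-D3(BJ)/def2-SVP in the gas phase that comes to 2.8 kcal/mol.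

Next comes the geometry. As reference points, the path offers an O5-Si2 distance of 1.72 Å at the reactant end of the path and an N9-Si2 distance of 1.84 Å at the product end of the path. At the crossing itself, the optimised structure has an N9-Si2 distance of 2.02 Å at the transition state. The forecast of 2.02 Å for N9-Si2 was exactly right, which counts as a hit. The bond on the oxygen side comes in with an O5-Si2 distance of 1.95 Å. The forecast of 2.15 Å for O5-Si2 was 0.20 Å too long. The guess that N9-Si2 would be shorter than O5-Si2 at the transition state does not hold.

Distances are one way to ask how far the atoms have travelled, and bond orders are another. To fix those terms too, the bond orders are of Wiberg's kind, in the IAO basis and the charges are IAO charges, at B3LYP-D3(BJ)/def2-SVP. The two bonds to silicon show a bond order of 0.50 for N9-Si2 at the transition state and a bond order of 0.43 for O5-Si2. Along the chain, the nitrogen side has a bond order of 1.38 for C3-C8 and a bond order of 1.46 for N9-C3. The oxygen side has a bond order of 1.43 for C1-O5 and a bond order of 1.39 for C8-C1.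

Look at the charges on the two atoms that part company. Oxygen goes from -0.52 e on O5 at the reactant end of the path to -0.45 e on O5 at the transition state. Silicon goes from 1.29 e on Si2 at the reactant end of the path to 1.19 e on Si2 at the transition state.

The motion across the saddle point has a single imaginary frequency of 97i cm-1. Of the stretching of the two forming and breaking bonds in the imaginary mode, O5-Si2 makes up 56%.

That leaves the look of the transition state. N9-Si2 stands at 68% of its change in bond order at the transition state, and O5-Si2 stands at 41% of its change in bond order. On average the two forming and breaking bonds stand at 54% of their change in bond order. At the transition state, O5-Si2 is less advanced than N9-Si2. The blind forecast that the transition state would be late does not hold: the transition state is central.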